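`CC(=O)[CH:6]=[N+:5]=[N-:3].COC(=O)C[C:8]#[CH:9]>>COC(=O)C[C:8]1=[CH:9][N:3]=[N:5][C@H:6]1C(C)=O`

`C[CH:6]=[N+:5]=[N-:3].COC(=O)C[C:8]#[CH:9]>>COC(=O)C[C:8]1=[CH:9][N:3]=[N:5][C@@H:6]1C`

As drawn, from left to right, either reaction is a 1,3-dipolar cycloaddition of a diazo compound to an alkyne.

The alkyne partner is the same in both reactions: a terminal alkyne whose C9 carries a hydrogen and whose C8 carries a methylene group bound to a methyl ester. The other partner in both is a diazo compound, a chain of C6, N5 and N3 with a formal positive charge on N5 and a formal negative charge on N3. Two bonds form in each reaction, C6-C8 and N3-C9, and none breaks. C6-N5 drops to a single bond. C8-C9, a triple bond in the alkyne, is a double bond in the product. The one group that is changed sits on C6, the diazo carbon, which also bears a hydrogen: an acetyl group in the acetyl member, whose diazo compound is diazoacetone, and a methyl group in the methyl member, whose diazo compound is diazoethane. C6 gains a bond, so the changed group stands directly on a reacting atom. Each product is a ring of five atoms, C6, N5, N3, C9 and C8, with double bonds between N3 and N5 and between C8 and C9. In that ring C6 is a saturated carbon carrying a hydrogen and the changed group, C9 keeps its hydrogen, and C8 keeps the methylene group with the ester.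

All barriers here come from one level, B3LYP-D3(BJ)/def2-SVP, in the gas phase; no lower barrier is named where the two lie within 1.0 kcal/mol; a barrier means, for both members, the height above the separated molecules; the geometries come from B3LYP-D3(BJ)/def2-SVP for both kinds of energy, the harmonic frequencies from the same level; zero-point-corrected means that the zero-point energy of the harmonic vibrations is added to the electronic energy. In electronic energy one finds a barrier of 10.8 kcal/mol for the acetyl member and of 9.4 kcal/mol for the methyl member: the methyl member has the lower barrier, by 1.4 kcal/mol. The barriers in the zero-point-corrected energy are 12.0 kcal/mol for the acetyl member and 11.1 kcal/mol for the methyl member; at 0.9 kcal/mol apart the two are too close to call. With the change of the kind of energy the acetyl member's barrier moves by +1.2 kcal/mol and the methyl member's by +1.7 kcal/mol; with its sign, as the methyl member's barrier less the acetyl member's, the gap reads -1.4 kcal/mol and then -0.9 kcal/mol: a move of 0.5 kcal/mol. Over 327 counted pairs, made of 313 reactions of this class, a single barrier moves by a median of 1.1 kcal/mol, the gap of a pair by a median of 0.2 kcal/mol, signs left aside; eight of ten gaps stay within 0.3 kcal/mol; counted over the 226 pairs whose gap is called in electronic energy: the same order in the zero-point-corrected energy in 219, the other order in none, too close to call in 7; this pair is among those counted. When a further pair of the class is taken up, the gap in the zero-point-corrected energy is usually found within 0.3 kcal/mol of the gap in electronic energy; a barrier by itself moves by 1.1 kcal/mol in the median, at least twice as far as a gap (0.2 kcal/mol); what is counted is what the change of the kind of energy does to a pair's gap, not the error of the harmonic treatment. Worked on this pair: a move of 0.5 kcal/mol, beyond the allowance of 0.3 kcal/mol; the methyl member has the lower barrier in electronic energy; in the zero-point-corrected energy the two are too close to call.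

How often such an estimate holds was counted on some computed cases of the class; for further cases it may hold less often.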